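At the reactant end of the path there are two molecules with one carbon-carbon double bond each, and no bond runs between them. The reaction as drawn is `C[CH:8]=[C:2](O)O.C[C:9](C)=[CH2:4]>>C[CH:8]1[C:2](O)(O)[CH2:4][C:9]1(C)C`. One molecule, `C[CH:8]=[C:2](O)O`, has C2 carrying two hydroxyl groups and doubly bonded to C8, which carries a methyl group and a hydrogen. The other, `[CH2:4]=[C:9](C)C`, has C9 carrying two methyl groups and doubly bonded to the methylene end C4.

What must change to get from the left of the arrow to the right? C9-C8 forms, and C4-C2 forms. C9-C4 drops to a single bond, and C2-C8 drops to a single bond. No atom leaves and no hydrogen moves: C8 keeps its methyl group, C2 its two hydroxyl groups, C4 its two hydrogens and C9 its two methyl groups. So a ring closes, and the ring of `C[CH:8]1[C:9](C)(C)[CH2:4][C:2]1(O)O` has four atoms, joined C8 to C2 to C4 to C9 and back to C8.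

How far apart do the atoms of the two new bonds stand at the opening of the stretch in which those bonds change? Two pairs are to be watched along the way, C9 with C8 and C4 with C2. By bond order is meant the Wiberg bond order in the IAO basis. Barriers are counted from the complex of the two partners; unless something else is named they are given in electronic energy, in the gas phase, at B3LYP-D3(BJ)/def2-SVP. 2% into the stretch of the path in which the bonds change, the electronic energy at B3LYP-D3(BJ)/def2-SVP in the gas phase stands at 44.6 kcal/mol above the complex of the two partners; C9-C8 is 2.27 Å long (bond order 0.09), C4-C2 is 2.45 Å long (0.01).

How high does the path go between its two ends? For the climb to the transition state the calculation has a barrier in electronic energy above the complex of the two partners at B3LYP-D3(BJ)/def2-SVP in the gas phase that comes to 65.3 kcal/mol. Next to it stands a barrier in electronic energy above the complex of the two partners at ωB97M-V/def2-TZVP//B3LYP-D3(BJ)/def2-SVP in the gas phase that comes to 67.6 kcal/mol.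

Where on the path does this transition state lie? Its reacting atoms C8, C2, C4 and C9 form a ring of four atoms. The transition state lies at 28% of the stretch of the path in which the bonds change, and judged by how far the bond changes have come, the transition state is early.

Do the two new bonds change together, or one after the other? Along the path the bonds change in one stage. The mark to read for each bond on its own is the middle of its change. C9-C8 is half changed at 32% of the stretch of the path in which the bonds change. C4-C2 is half changed at 39% of that stretch.

What do the two pairs of atoms look like towards the far end of the stretch? The same distances and bond orders are the things to look at. 96% into the stretch of the path in which the bonds change, the electronic energy at B3LYP-D3(BJ)/def2-SVP in the gas phase stands at 7.1 kcal/mol above the complex of the two partners; C9-C8 is 1.72 Å long (bond order 0.91), C4-C2 is 1.75 Å long (0.88). At 96% of that stretch the path is not yet at its end: the energy there lies 18.8 kcal/mol above the minimum at the product end of the path. The step comes with a reaction energy in electronic energy between the minima at the two ends of the path at B3LYP-D3(BJ)/def2-SVP in the gas phase that comes to -11.7 kcal/mol.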